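Question: how closely can the barrier of the cyano shift in `C/N=[N+](\C#N)[N-]C` be estimated from related reactions before anything is known about its own saddle point?

Start from the bonds. In the reactant `C/[N:4]=[N+:2](\[C:1]#N)[N-:9]C` the cyano carbon C1 sits on N2, the central nitrogen, which carries the formal positive charge. Its neighbour N9 bears a methyl group and the formal negative charge, and on the other side N2 is doubly bonded to N4. In the product `C/[N:4]=[N:2]/[N:9](C)[C:1]#N` the cyano group stands on N9, and both formal charges are gone. Two bonds are therefore redrawn: N9-C1 forms and N2-C1 breaks. N2 and N9 are directly bonded, so the cyano carbon moves from one atom to the adjacent one within a single molecule. Which other reactions change the same bonds?

The class is defined by the bonds that form, break and change their bond order (N9-C1 forms, N2-C1 breaks, and N2-N4 changes its bond order), by one reactant molecule and by the RGD1 data set, computed anew at B3LYP-D3(BJ)/def2-SVP; nothing else is shared by rule. The numbers of the class are counted over 38 of the reactions of this class from the RGD1 data set that we have computed anew, each with a path of our own that joins its two ends.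

Before such a collection is used, one has to ask how good it is at predicting its own members. An energy scale is needed for that: what follows is electronic energy at ωB97M-V/def2-TZVP on geometries from B3LYP-D3(BJ)/def2-SVP in the gas phase wherever nothing else is named, with each barrier counted from the minimum at the reactant end of the path. The test of the card on itself yields a mean absolute error of 16.0 kcal/mol for the card's own estimate of the barrier in electronic energy (the median of the other members), each member left out in turn. How often does the estimate land close to the target? In the same test, for 11% of the members the left-out estimate lies within two kcal/mol of the calculated barrier.

With that warning in mind, where does the class lie on the energy scale? The anchor is a median barrier of the class of 57.8 kcal/mol in electronic energy above the minimum at the reactant end of the path. The spread toward the easy end is marked by a 10th-percentile barrier of the class of 24.8 kcal/mol. On the side of the reaction energy, the card has a median reaction energy of the class of 20.4 kcal/mol in electronic energy.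

Now the transfer to the case at hand. For the cyano shift, the class card's estimate of 58.4 kcal/mol for the barrier in electronic energy above the minimum at the reactant end of the path at ωB97M-V/def2-TZVP//B3LYP-D3(BJ)/def2-SVP in the gas phase, made without this reaction, came out 21.0 kcal/mol too high. The value to which this refers comes from the reaction's own path, where the calculation finds a 37.4 kcal/mol barrier in electronic energy above the minimum at the reactant end of the path at ωB97M-V/def2-TZVP//B3LYP-D3(BJ)/def2-SVP in the gas phase. And what does the loss of the two formal charges look like in energy from one end of the path to the other? The two minima are separated by a reaction energy of -36.8 kcal/mol in electronic energy between the minima at the two ends of the path at ωB97M-V/def2-TZVP//B3LYP-D3(BJ)/def2-SVP in the gas phase. Regarding the place of the saddle point on the path, the transition state is early.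

The same procedure can be applied to the geometry. How long are the two changing bonds where the cyano carbon passes from N2 to N9? Among the saddle points of the card one finds a median N9-C1 length of 1.72 Å at the transition states of the class, and for the other bond a 90th-percentile N2-C1 length of 2.02 Å. For the bond to N9, the class card's estimate of 1.73 Å for N9-C1 at the transition state, made without this reaction, came out 0.07 Å too long. For the bond to N2, the class card's estimate of 1.75 Å for N2-C1 at the transition state, made without this reaction, came out 0.29 Å too long. In the optimised saddle point itself, N2-C1 at the transition state, 1.46 Å, is shorter than N9-C1, 1.66 Å.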